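`c1ccc([N+:7](=[CH2:6])[O-:5])cc1.FC(F)(F)[C:2]#[CH:3]`

You asked: if only the group on N7 changes, how high is the barrier in each member, and what else changes from member to member?

Start with the ring of atoms in which the bonds change: C2, C3, O5, N7 and C6, a ring of five atoms at the transition state of every member. Take the phenyl member as the one to draw: `c1ccc([N+:7](=[CH2:6])[O-:5])cc1.FC(F)(F)[C:2]#[CH:3]>>FC(F)(F)[C:2]1=[CH:3][O:5][N:7](c2ccccc2)[CH2:6]1`. The molecule `[CH2:6]=[N+:7]([O-:5])c1ccccc1` brings the chain C6, N7, O5, and `[CH:3]#[C:2]C(F)(F)F` brings the carbon pair C2 and C3, with the trifluoromethyl group on C2. Two bonds form, C6-C2 and O5-C3, and no bond breaks. As drawn, C6-N7 drops to a single bond, and C2-C3 goes from a triple bond to a double bond. The ring that closes stays in the product, `FC(F)(F)C1=CON(c2ccccc2)C1`.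

What differs sits on N7, an atom inside that ring, and the varied group is bonded straight to it. The partner `C#CC(F)(F)F` is the same throughout. The carbon of the varied group that touches N7 sorts the five members into two sets as drawn. In the phenyl member and the cyclopropyl member, that carbon is itself a ring atom, of a six-membered ring in `C=[N+]([O-])c1ccccc1` and of a three-membered ring in `C=[N+]([O-])C1CC1`. In the other three it is a methylene carbon, and what hangs on it is a methyl group in `C=[N+]([O-])CC`, the ester group in `C=[N+]([O-])CC(=O)OC` and a carbon-carbon double bond in `C=CC[N+](=C)[O-]`.

That leaves some open questions. How high is each barrier? Which distances at the transition state vary? What does each reaction give in energy? How far has each new bond come?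

Now the heights. Energies are given in electronic energy at ωB97M-V/def2-TZVP//B3LYP-D3(BJ)/def2-SVP in the gas phase, unless something else is named, and a barrier is counted from the separated molecules. Put the two members with a ring on N7 side by side: the barrier in electronic energy above the separated molecules at ωB97M-V/def2-TZVP//B3LYP-D3(BJ)/def2-SVP in the gas phase for the phenyl member, 5.1 kcal/mol, is lower than that for the cyclopropyl member, 7.4 kcal/mol. The (methoxycarbonyl)methyl member and the allyl member make the next pair: the barrier in electronic energy above the separated molecules at ωB97M-V/def2-TZVP//B3LYP-D3(BJ)/def2-SVP in the gas phase for the (methoxycarbonyl)methyl member, 6.1 kcal/mol, and that for the allyl member, 6.4 kcal/mol, are about the same. The ethyl member remains, with a barrier of 6.6 kcal/mol in electronic energy above the separated molecules at ωB97M-V/def2-TZVP//B3LYP-D3(BJ)/def2-SVP in the gas phase for the ethyl member. Across all five, the calculation finds a range of 2.3 kcal/mol between the lowest and the highest value of the barrier in electronic energy above the separated molecules at ωB97M-V/def2-TZVP//B3LYP-D3(BJ)/def2-SVP in the gas phase in the series.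

Next, one distance at a time, beginning with the new bond that joins the two carbon ends. In rising order of the length of C6-C2 at the transition state: the cyclopropyl member, 2.18 Å; the ethyl member, 2.22 Å, and the phenyl member, 2.22 Å, and the allyl member, 2.24 Å, about the same; the (methoxycarbonyl)methyl member, 2.29 Å.

And the other new bond, the one from oxygen to carbon? The optimised structures have O5-C3 measuring 2.12 Å at the transition state of the phenyl member and O5-C3 measuring 2.09 Å at the transition state of the cyclopropyl member. For the remaining three members they have O5-C3 measuring 2.07 Å at the transition state of the ethyl member, O5-C3 measuring 2.07 Å at the transition state of the (methoxycarbonyl)methyl member and O5-C3 measuring 2.07 Å at the transition state of the allyl member.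

Now the reaction energies, member by member. For the ring closure on the phenyl side, the calculation arrives at a reaction energy for the phenyl member of -60.8 kcal/mol in electronic energy between the separate, relaxed molecules of the two sides at ωB97M-V/def2-TZVP//B3LYP-D3(BJ)/def2-SVP in the gas phase. Beside it stands a reaction energy for the cyclopropyl member of -59.2 kcal/mol in electronic energy between the separate, relaxed molecules of the two sides at ωB97M-V/def2-TZVP//B3LYP-D3(BJ)/def2-SVP in the gas phase. Among the three methylene carbons on N7, there is a reaction energy for the ethyl member of -57.9 kcal/mol in electronic energy between the separate, relaxed molecules of the two sides at ωB97M-V/def2-TZVP//B3LYP-D3(BJ)/def2-SVP in the gas phase. Then comes a reaction energy for the (methoxycarbonyl)methyl member of -60.6 kcal/mol in electronic energy between the separate, relaxed molecules of the two sides at ωB97M-V/def2-TZVP//B3LYP-D3(BJ)/def2-SVP in the gas phase. The remaining one has a reaction energy for the allyl member of -59.8 kcal/mol in electronic energy between the separate, relaxed molecules of the two sides at ωB97M-V/def2-TZVP//B3LYP-D3(BJ)/def2-SVP in the gas phase.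

How far have the new bonds come at the saddle point, and which of the two has come further? Bond orders are Wiberg bond orders in the IAO basis, at B3LYP-D3(BJ)/def2-SVP. On the position along the path, the transition state is early in all five members. Look at the phenyl member again: C6-C2 stands at 30% of its change in bond order at the transition state of the phenyl member, and O5-C3 stands at 26% of its change in bond order. At the transition state of the phenyl member, C6-C2 and O5-C3 are about equally far along. Turning to the cyclopropyl member, C6-C2 stands at 32% of its change in bond order at the transition state of the cyclopropyl member, and O5-C3 stands at 29% of its change in bond order. C6-C2 and O5-C3 are about equally far along at the transition state of the cyclopropyl member. The ethyl member and the allyl member read this way: at the transition state of the ethyl member, C6-C2 and O5-C3 are about equally far along, and at the transition state of the allyl member, C6-C2 and O5-C3 are about equally far along. That brings us to the member with the ester group, where C6-C2 stands at 28% of its change in bond order at the transition state of the (methoxycarbonyl)methyl member, and O5-C3 stands at 28% of its change in bond order. O5-C3 and C6-C2 are about equally far along at the transition state of the (methoxycarbonyl)methyl member.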